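`CCO[C:9]1=[CH:3][S:5][C@@H:7]1C`

How far has S5-C7 stretched at the saddle point of the step `CCO[C:9]1=[CH:3][S:5][C@@H:7]1C>>CCO/[C:9]([CH:3]=[S:5])=[CH:7]\C`, and how high is the barrier that the reactant has to pass?

The reactant `CCOC1=CS[C@@H]1C` holds a four-membered ring of one sulfur atom and three carbon atoms, and the product is the open chain `C/C=C(/C=S)OCC`.

As drawn, from left to right, this step is a four-electron ring opening of a 2H-thiete.

In the ring, S5 is bonded to C3 and C7, and C9 closes the ring by its bonds to the same two carbons. C9 carries the ethoxy group, C7 carries a methyl group and one hydrogen, and C3 carries one hydrogen. One bond breaks, S5-C7. The drawing shows three further changes: C3-C9 drops to a single bond, S5-C3 rises to a double bond and C9-C7 rises to a double bond. C3 thus ends as the carbon of the carbon-sulfur double bond, and C7 as the methyl-bearing end of the new carbon-carbon double bond.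

The charges are IAO charges and the bond orders are of Wiberg's kind, in the IAO basis, at B3LYP-D3(BJ)/def2-SVP.

How long is the breaking bond at the saddle point? The optimised reactant has an S5-C7 distance of 1.89 Å at the reactant end of the path, and the saddle point shows an S5-C7 distance of 2.47 Å at the transition state. How far has this bond come in electronic terms? Here S5-C7 stands at 47% of its change in bond order, with an S5-C7 bond order of 0.57. And the three bonds that the drawing changes in order? The same structure has an S5-C3 bond order of 1.34, a C9-C7 bond order of 1.23 and a C3-C9 bond order of 1.52.

Which way does charge move as the ring opens? The calculation places 0.07 e on S5 at the reactant end of the path and -0.07 e on S5 at the transition state. The other end of the breaking bond has -0.14 e on C7 at the reactant end of the path and -0.05 e on C7 at the transition state.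

Where does this structure lie between reactant and product? The saddle point is central, and along the path the bonds change in one stage.

What does the passage cost, and where does it end? For the energies, here the level is ωB97M-V/def2-TZVP//B3LYP-D3(BJ)/def2-SVP in the gas phase, energies are told in electronic energy and a barrier is measured from the reactant at its lowest located minimum, save where something else is named. The climb comes out as a barrier of 30.8 kcal/mol in electronic energy above the reactant at its lowest located minimum at ωB97M-V/def2-TZVP//B3LYP-D3(BJ)/def2-SVP in the gas phase. The step ends with a reaction energy that comes to 0.0 kcal/mol in electronic energy between the reactant and the product, each at its lowest located minimum at ωB97M-V/def2-TZVP//B3LYP-D3(BJ)/def2-SVP in the gas phase.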